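`[H]/N=[C:8](\[OH:1])[CH2:6][CH:3]=C`

The ring in which the bonds change has four atoms at the saddle point, C3, O1, C8 and C6, and the reaction around them is drawn as `[H]/N=[C:8](\[OH:1])[CH2:6][CH:3]=C>>N=[C:8]=[CH2:6].C=[CH:3][OH:1]`. A class here gathers steps in which the same bonds change; in this step a carbon-oxygen bond forms, a carbon-carbon bond breaks, a carbon-oxygen bond breaks and a carbon-carbon single bond becomes a double bond; its fellow members are steps that start from one molecule, from two public data sets, recomputed here. The class takes in which changing bonds share an atom and leaves out all else in a structure; in size the members go up to 10 non-hydrogen atoms.

The reactant `[H]/N=[C:8](\[OH:1])[CH2:6][CH:3]=C` is one open chain of four carbon atoms. At one end stands C8, which carries a hydroxyl group through O1 and a double bond to a nitrogen atom bearing one hydrogen. C6 is a methylene carbon joined to C8 and to C3. C3 bears one hydrogen and a double bond to a terminal methylene carbon. As drawn, C8 and C6 stand between O1 and C3. C8-O1 breaks and C3-O1 forms: the hydroxyl group leaves C8 and is bound to C3. In the same step C6-C3 breaks, which parts the chain into two molecules, and C6-C8 rises to a double bond. The ketenimine `[CH2:6]=[C:8]=N` has C8 carrying two double bonds, one to nitrogen and one to C6, and the vinyl alcohol `C=[CH:3][OH:1]` has its new hydroxyl group on C3.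

Measured from the minimum at the reactant end of the path, the two barriers share one level, B3LYP-D3(BJ)/def2-SVP, which also gave geometries and harmonic frequencies; the gas counts as ideal, 1 atm, 298.15 K; in this class one molecule passes through the saddle point. The Gibbs free energy of activation is the electronic barrier plus the changes in zero-point energy and thermal enthalpy, plus the entropy term, which is minus the temperature times the change in entropy. For this step the calculation gives 97.5 kcal/mol in electronic energy and 92.8 kcal/mol in free energy: its correction is -4.7 kcal/mol. One molecule keeps its translation and nearly all its rotation: the entropy term alone comes to -0.1 kcal/mol. Counted over 325 of the class's steps, the correction has a median of -2.8 kcal/mol; the middle four fifths reach from -4.6 kcal/mol to -1.5 kcal/mol; the step told here lies under that range. For a further step of the class: its electronic barrier less 2.8 kcal/mol, margin 1.8 kcal/mol: enough in at least four of five counted steps. For this step the median correction gives 94.7 kcal/mol, the computed barrier 92.8 kcal/mol: a gap of 1.9 kcal/mol, outside the margin.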